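Two bonds have to be made in `CC(C)/[CH:4]=[S+:1]/[O-:9].c1cc(C[C:6]#[CH:5])co1>>CC(C)[C@@H:4]1[S:1][O:9][C:6](Cc2ccoc2)=[CH:5]1`: C4-C5, between the sulfine carbon and the terminal alkyne carbon, and O9-C6, between the sulfine oxygen and the inner alkyne carbon. No bond is drawn as breaking: C4-S1 drops to a single bond and C5-C6 drops to a double bond. S1-O9 is drawn single on both sides.

Check each atom against the structures. In `CC(C)/[CH:4]=[S+:1]/[O-:9]`, C4 carries one hydrogen and the isopropyl group, S1 carries the formal positive charge, and O9 the formal negative charge. In `[CH:5]#[C:6]Cc1ccoc1`, C5 is the terminal carbon with its hydrogen, and C6 carries the methylene group that leads to the furan ring. The furan ring is drawn alike on both sides. The product, `CC(C)[C@H:4]1[CH:5]=[C:6](Cc2ccoc2)[O:9][S:1]1`, holds one new five-membered ring. The ring runs C4, S1, O9, C6, C5, with the isopropyl group on C4 and the methylene group on C6.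

The step drawn here, read from left to right, is a 1,3-dipolar cycloaddition of a sulfine (a thiocarbonyl oxide) to an alkyne.

A drawing of the two ends carries no energy, and a careful reader accepts no height from it. The energies need their terms stated: unless something else is named, an energy here is an electronic energy at B3LYP-D3(BJ)/def2-SVP in the gas phase, and a barrier is counted from the complex of the two partners. As for the bonds, the charges are IAO charges and the bond orders are of Wiberg's kind, in the IAO basis.

What do C4-C5 and O9-C6 measure on the climb, and where does the energy stand? 25% into the stretch of the path in which the bonds change, the electronic energy at B3LYP-D3(BJ)/def2-SVP in the gas phase stands at 19.1 kcal/mol above the complex of the two partners; C4-C5 is 2.30 Å long (bond order 0.22), O9-C6 is 2.40 Å long (0.14). Where, then, does the transition state lie on the way to C4-C5 and O9-C6? The transition state lies at 36% of the stretch of the path in which the bonds change. How far have the changes at C4, C5, C6 and O9 come at that point? Judged by how far the bond changes have come at the transition state, 29% on average (under 40% early, over 60% late), the transition state is early; the per cent of the stretch says where it lies on the way, which is another measure. Along the path the bonds change in one stage.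

How high is the transition state that joins C4 to C5 and O9 to C6, and does a second calculation put it at the same height? Reaching it takes a barrier of 20.5 kcal/mol in electronic energy above the complex of the two partners at B3LYP-D3(BJ)/def2-SVP in the gas phase. Beside it stands a barrier of 27.0 kcal/mol in electronic energy above the complex of the two partners at ωB97M-V/def2-TZVP//B3LYP-D3(BJ)/def2-SVP in the gas phase.

Back to C4-C5 and O9-C6 on the way down: what do they measure, and where has the energy gone? 96% into the stretch of the path in which the bonds change, the electronic energy at B3LYP-D3(BJ)/def2-SVP in the gas phase stands at 33.7 kcal/mol below the complex of the two partners; C4-C5 is 1.58 Å long (bond order 0.98), O9-C6 is 1.50 Å long (0.95). The point at 96% of that stretch is not the path's end: its energy stands 24.4 kcal/mol above the minimum at the product end of the path. The calculation finds a reaction energy of -58.1 kcal/mol in electronic energy between the minima at the two ends of the path at B3LYP-D3(BJ)/def2-SVP in the gas phase. A basis as small as def2-SVP describes oxidised sulfur poorly. B3LYP-D3(BJ)/def2-SVP puts this step's reaction energy too low: on the same geometries ωB97M-V/def2-TZVP gives -49.0 kcal/mol.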